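Student: How high is the climb when `CC(=O)N(C)[C:1]1=[CH:4][C@@H:7]2CC[C@H:8]1[C:9]2=[O:3]` throws out carbon monoxide, and what does the transition state look like?

Tutor: Start with what the forecaster could see, and what it could not. The forecaster could see the structures, the bonds that change, the level and the medium, but it could see no number of the calculation. So read the drawing as it did. C9 is a carbonyl carbon, double-bonded to O3, and it bridges C7 and C8. C7 and C8 are also linked through two methylene carbons, and on the other side through C4 and C1, which share a double bond. C1 carries a nitrogen with a methyl group and an acetyl group. Losing the bridge means that C7-C9 and C8-C9 break, C7-C4 and C1-C8 each rise to a double bond, C4-C1 drops to a single bond, and C9-O3 rises to a triple bond. C9 and O3 leave as carbon monoxide.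

The forecaster pictured a cheletropic extrusion in which both bridge bonds would break in one concerted motion. It reasoned that the nitrogen on C1 would make the alkene electron-rich. Such an alkene should interact more strongly with the departing carbon and should stabilize the developing diene. The forecaster concluded that the barrier should lie somewhat below that of the unsubstituted parent. It judged the step strongly exothermic, and it argued that the transition state should come before the bonds were very far stretched. Both bonds would still have to lengthen for the departing carbon to rehybridize. The forecaster expected C8-C9 to be a bit shorter than C7-C9 because of the nitrogen donor on C1. It concluded that the transition state would be central.

Now to the calculation, beginning with the height of the climb. The level is ωB97M-V/def2-TZVP//B3LYP-D3(BJ)/def2-SVP in the gas phase and the energies are given in electronic energy, unless something else is named; a barrier is counted from the reactant at its lowest located minimum. In the calculation, carbon monoxide leaves over a 35.8 kcal/mol barrier in electronic energy above the reactant at its lowest located minimum at ωB97M-V/def2-TZVP//B3LYP-D3(BJ)/def2-SVP in the gas phase. The blind forecast of 26.0 kcal/mol for the barrier in electronic energy above the reactant at its lowest located minimum at ωB97M-V/def2-TZVP//B3LYP-D3(BJ)/def2-SVP in the gas phase was 9.8 kcal/mol too low.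

Next comes the geometry of the bridge. The path begins with a C7-C9 distance of 1.54 Å at the reactant end of the path and a C8-C9 distance of 1.55 Å. The optimised transition state has a C7-C9 distance of 2.12 Å at the transition state. The forecast of 2.20 Å for C7-C9 was 0.08 Å too long, which counts as a hit. On the bond to C8, the same structure has a C8-C9 distance of 2.08 Å. The forecast of 2.10 Å for C8-C9 was 0.02 Å too long, which counts as a hit.

This structure is a true saddle point, with a single imaginary frequency of 475i cm-1. As for the motion along that mode, of the stretching of the two breaking bonds in the imaginary mode, C7-C9 makes up 49%, and of the stretching of the two breaking bonds in the imaginary mode, C8-C9 makes up 51%. The path has a single stage, and along the path C7-C9 and C8-C9 change together.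

Now the bonds themselves, where the charges are IAO charges and the bond orders are of Wiberg's kind, in the IAO basis, at B3LYP-D3(BJ)/def2-SVP. The bond order of C7-C9 at the transition state, 0.38, and that of C8-C9, 0.41, are about the same. Around the ring, the transition state has a C7-C4 bond order of 1.40 at the transition state, a C1-C8 bond order of 1.33 and a C4-C1 bond order of 1.35. The departing group shows a C9-O3 bond order of 2.22. For the departing carbon, the path holds C9 with a charge of 0.40 e at the reactant end of the path and C9 with a charge of 0.19 e at the transition state.

What remains is the look of the transition state. C7-C9 has covered 58% of the way to its product bond order, and C8-C9 has covered 55% of the way to its product bond order. The two breaking bonds have made 57% of their change in bond order on average. At the transition state, C7-C9 and C8-C9 are about equally far along, with a synchronicity of 0.97 at the transition state. The blind forecast that the transition state would be central holds: the saddle point is central.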